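The substituents in `CN=[C:4]=[N:8]C.C[C:1](=[O:7])[OH:2]>>C/N=[C:4](/[NH:8]C)[O:7][C:1](C)=[O:2]` are three methyl groups. C4 stands between N8 and another nitrogen, double-bonded to both, and each of these nitrogens bears one methyl group. C1 bears the third methyl group, with O7 double-bonded to it and O2 single-bonded to it, and O2 carries H2. On the right of the arrow, the former H2 sits on N8 and O7 is bonded to C4. Three drawn changes carry the one side into the other: N8-H2 forms, C4-O7 forms and O2-H2 breaks. In the drawing, N8-C4 drops to a single bond, O7-C1 drops to a single bond and C1-O2 rises to a double bond. The step drawn here, read from left to right, is an addition of a carboxylic acid to a carbodiimide over a ring of six, giving the O-acylisourea.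

The saddle point of this step and the minima on both sides were optimised at B3LYP-D3(BJ)/def2-SVP, and every other level named below is a single point on those geometries. How high is the barrier at each level? What reaction energy does each level give? And by how much does each barrier differ from the one at the geometry's own level?

The level is B3LYP-D3(BJ)/def2-SVP in the gas phase and the energies are given in electronic energy, unless something else is named; a barrier is counted from the complex of the two partners. The starting point for the barriers is a barrier of 15.2 kcal/mol in electronic energy above the complex of the two partners at B3LYP-D3(BJ)/def2-SVP in the gas phase. The opening single point gives a barrier of 16.1 kcal/mol in electronic energy above the complex of the two partners at B3LYP/6-31G(d)//B3LYP-D3(BJ)/def2-SVP in the gas phase. Next comes a barrier of 15.2 kcal/mol in electronic energy above the complex of the two partners at B3LYP-D3(BJ)/6-31G(d)//B3LYP-D3(BJ)/def2-SVP in the gas phase. A further single point yields a barrier of 14.0 kcal/mol in electronic energy above the complex of the two partners at PBE0-D3(BJ)/def2-SVP//B3LYP-D3(BJ)/def2-SVP in the gas phase. The calculation closes the series with a barrier of 18.5 kcal/mol in electronic energy above the complex of the two partners at M06-2X/6-311+G(d,p)//B3LYP-D3(BJ)/def2-SVP in the gas phase and a barrier of 18.1 kcal/mol in electronic energy above the complex of the two partners at M06-2X/def2-TZVP//B3LYP-D3(BJ)/def2-SVP in the gas phase.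

Now the reaction energies, in the same order of levels. For the step as drawn, the optimisation level itself gives a reaction energy of -6.8 kcal/mol in electronic energy between the minima at the two ends of the path at B3LYP-D3(BJ)/def2-SVP in the gas phase. The opening pair of single points brings a reaction energy of -7.4 kcal/mol in electronic energy between the minima at the two ends of the path at B3LYP/6-31G(d)//B3LYP-D3(BJ)/def2-SVP in the gas phase and a reaction energy of -8.6 kcal/mol in electronic energy between the minima at the two ends of the path at B3LYP-D3(BJ)/6-31G(d)//B3LYP-D3(BJ)/def2-SVP in the gas phase. The third single point has a reaction energy of -10.8 kcal/mol in electronic energy between the minima at the two ends of the path at PBE0-D3(BJ)/def2-SVP//B3LYP-D3(BJ)/def2-SVP in the gas phase. The remaining two give a reaction energy of -7.4 kcal/mol in electronic energy between the minima at the two ends of the path at M06-2X/6-311+G(d,p)//B3LYP-D3(BJ)/def2-SVP in the gas phase and a reaction energy of -8.0 kcal/mol in electronic energy between the minima at the two ends of the path at M06-2X/def2-TZVP//B3LYP-D3(BJ)/def2-SVP in the gas phase.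

That leaves the shifts of the barrier, level by level. Beginning the round of single points, set against B3LYP-D3(BJ)/def2-SVP, B3LYP/6-31G(d)//B3LYP-D3(BJ)/def2-SVP moves the barrier, counted from the complex of the two partners, by 0.9 kcal/mol, which counts as about the same, both in electronic energy in the gas phase. Second in that order, set against B3LYP-D3(BJ)/def2-SVP, B3LYP-D3(BJ)/6-31G(d)//B3LYP-D3(BJ)/def2-SVP moves the barrier, counted from the complex of the two partners, by 0.0 kcal/mol, which counts as about the same, both in electronic energy in the gas phase. Third, set against B3LYP-D3(BJ)/def2-SVP, PBE0-D3(BJ)/def2-SVP//B3LYP-D3(BJ)/def2-SVP lowers the barrier, counted from the complex of the two partners, by 1.2 kcal/mol, both in electronic energy in the gas phase. Fourth, set against B3LYP-D3(BJ)/def2-SVP, M06-2X/6-311+G(d,p)//B3LYP-D3(BJ)/def2-SVP raises the barrier, counted from the complex of the two partners, by 3.3 kcal/mol, both in electronic energy in the gas phase. And fifth, set against B3LYP-D3(BJ)/def2-SVP, M06-2X/def2-TZVP//B3LYP-D3(BJ)/def2-SVP raises the barrier, counted from the complex of the two partners, by 2.9 kcal/mol, both in electronic energy in the gas phase.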